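`[CH:2]#[N+:1][CH2-:4].Fc1cc(F)cc([C:9]#[N:6])c1`

The single change sits on C2: a hydrogen in one member, an ethyl group in the other. The hydrogen member starts from `C#[N+][CH2-]`, the ethyl member from `[CH2-][N+]#CCC`, and both meet the same partner, `N#Cc1cc(F)cc(F)c1`. Drawn with labels on the reacting atoms, the two reactions are `[CH:2]#[N+:1][CH2-:4].Fc1cc(F)cc([C:9]#[N:6])c1>>Fc1cc(F)cc([C:9]2=[N:6][CH2:4][N:1]=[CH:2]2)c1` and `CC[C:2]#[N+:1][CH2-:4].Fc1cc(F)cc([C:9]#[N:6])c1>>CC[C:2]1=[N:1][CH2:4][N:6]=[C:9]1c1cc(F)cc(F)c1`. Each product holds a five-membered ring. In the same step, C2-C9 forms and C4-N6 forms, while C9-N6, drawn triple in the partner, is drawn double in the product, and N1-C2 likewise goes from triple to double. The ethyl group stands directly on an atom that gains a bond. C4, the carbon of the other new bond, is joined to C2 through N1.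

What does the group on C2 do to the barrier? Does its effect stay at C2, or does it reach C4 and the bonds being made? And does it touch the energy of the whole step?

Throughout, barriers are counted from the separated molecules; unless something else is named they are given in electronic energy, in the gas phase, at ωB97M-V/def2-TZVP//B3LYP-D3(BJ)/def2-SVP. For this pair, going from the hydrogen member to the ethyl member lowers the barrier in electronic energy above the separated molecules at ωB97M-V/def2-TZVP//B3LYP-D3(BJ)/def2-SVP in the gas phase by 1.6 kcal/mol, from 7.5 kcal/mol to 5.9 kcal/mol.

Now the two saddle points, for which charges are IAO charges and bond orders are Wiberg bond orders in the IAO basis, at B3LYP-D3(BJ)/def2-SVP. Where on the path does each one stand? In the calculation, the transition state is early in both members. C2-C9 is the bond at the atom that was changed, and C4-N6 is the other bond of the ring closure. How far has each of them come in the two members, and what charge do C9 and N6, the atoms of the partner, carry? The two members are about the same in the share of its change in bond order that C2-C9 has made, the share of its change in bond order that C4-N6 has made, the charge on C9 and the charge on N6, all at the transition state.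

The charges on the two carbons that take the new bonds remain. At C2 itself, the atom that carries the group, the charge on C2 at the transition state of the hydrogen member, -0.15 e, is more negative than that at the transition state of the ethyl member, 0.03 e. At C4, joined to C2 through N1, the charge on C4 at the transition state of the hydrogen member, -0.13 e, is more positive than that at the transition state of the ethyl member, -0.16 e.

Where does the step end? The reaction energy in electronic energy between the separate, relaxed molecules of the two sides at ωB97M-V/def2-TZVP//B3LYP-D3(BJ)/def2-SVP in the gas phase for the hydrogen member, -66.5 kcal/mol, and that for the ethyl member, -67.2 kcal/mol, are about the same. The geometry's own level also has its pair of barriers, and there the barrier in electronic energy above the separated molecules at B3LYP-D3(BJ)/def2-SVP in the gas phase for the hydrogen member, 5.2 kcal/mol, is higher than that for the ethyl member, 3.3 kcal/mol.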